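The question is how high the barrier of the step `C1COC([C:5](/[CH:9]=[CH:4]/COC[CH:2]=[CH2:7])=[CH2:6])O1>>C1COC([C:5]2=[CH:9][C@@H:4]3COC[C@@H:2]3[CH2:7][CH2:6]2)O1` lies, and how far that number differs from level to level.

C5 carries the dioxolane ring, a five-membered ring with two oxygen atoms. C5 is also double-bonded to the methylene end C6 and single-bonded to C9, and C9 is double-bonded to C4. From C4 a chain of methylene, oxygen and methylene runs to C2, which is double-bonded to the methylene end C7. As drawn, from left to right, this step is an intramolecular Diels-Alder reaction. Two bonds form, C4-C2 and C6-C7. C9-C5 rises to a double bond, while C4-C9, C5-C6 and C2-C7 each drop to a single bond. In the drawn product, C5, C9, C4, C2, C7 and C6 make a six-membered ring, and the chain closes a five-membered ring containing the oxygen atom. At the saddle point the ring fusion is cis.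

The saddle point and the minima on both sides were optimised at B3LYP-D3(BJ)/def2-SVP in the gas phase, and every other level is a single point on those geometries. What barrier does the level of the geometry give? What do the other levels give for this saddle point, and how far does each stand from the first number? What follows is electronic energy at B3LYP-D3(BJ)/def2-SVP in the gas phase wherever nothing else is named, with each barrier counted from the reactant at its lowest located minimum. For this step, the barrier in electronic energy above the reactant at its lowest located minimum in the gas phase, always with the saddle point and the minima on both sides as optimised at B3LYP-D3(BJ)/def2-SVP, comes to 20.4 kcal/mol at B3LYP-D3(BJ)/def2-SVP, 25.2 kcal/mol at B3LYP/6-31G(d), 23.8 kcal/mol at M06-2X/6-311+G(d,p), 24.9 kcal/mol at M06-2X/def2-TZVP, 19.2 kcal/mol at PBE0-D3(BJ)/def2-TZVP and 24.8 kcal/mol at ωB97X-D/6-311+G(d,p).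

Now the reaction energies. What separates the two ends of the step at each level? The calculation finds a reaction energy of -39.2 kcal/mol in electronic energy between the separate, relaxed molecules of the two sides at B3LYP-D3(BJ)/def2-SVP in the gas phase. Next come a reaction energy of -35.7 kcal/mol in electronic energy between the separate, relaxed molecules of the two sides at B3LYP/6-31G(d)//B3LYP-D3(BJ)/def2-SVP in the gas phase and a reaction energy of -40.1 kcal/mol in electronic energy between the separate, relaxed molecules of the two sides at M06-2X/6-311+G(d,p)//B3LYP-D3(BJ)/def2-SVP in the gas phase. The third single point gives a reaction energy of -38.8 kcal/mol in electronic energy between the separate, relaxed molecules of the two sides at M06-2X/def2-TZVP//B3LYP-D3(BJ)/def2-SVP in the gas phase. The last two give a reaction energy of -45.6 kcal/mol in electronic energy between the separate, relaxed molecules of the two sides at PBE0-D3(BJ)/def2-TZVP//B3LYP-D3(BJ)/def2-SVP in the gas phase and a reaction energy of -43.2 kcal/mol in electronic energy between the separate, relaxed molecules of the two sides at ωB97X-D/6-311+G(d,p)//B3LYP-D3(BJ)/def2-SVP in the gas phase.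

The shifts of the barrier come in the same order of levels. Set against the level of the geometry, in electronic energy in the gas phase, the change from B3LYP-D3(BJ)/def2-SVP to B3LYP/6-31G(d)//B3LYP-D3(BJ)/def2-SVP raises the barrier, counted from the reactant at its lowest located minimum, by 4.8 kcal/mol. For this same step, in electronic energy in the gas phase, the change from B3LYP-D3(BJ)/def2-SVP to M06-2X/6-311+G(d,p)//B3LYP-D3(BJ)/def2-SVP raises the barrier, counted from the reactant at its lowest located minimum, by 3.4 kcal/mol. Then, in electronic energy in the gas phase, the change from B3LYP-D3(BJ)/def2-SVP to M06-2X/def2-TZVP//B3LYP-D3(BJ)/def2-SVP raises the barrier, counted from the reactant at its lowest located minimum, by 4.5 kcal/mol. The fourth single point stands apart in its sign: in electronic energy in the gas phase, the change from B3LYP-D3(BJ)/def2-SVP to PBE0-D3(BJ)/def2-TZVP//B3LYP-D3(BJ)/def2-SVP lowers the barrier, counted from the reactant at its lowest located minimum, by 1.2 kcal/mol. Finally, in electronic energy in the gas phase, the change from B3LYP-D3(BJ)/def2-SVP to ωB97X-D/6-311+G(d,p)//B3LYP-D3(BJ)/def2-SVP raises the barrier, counted from the reactant at its lowest located minimum, by 4.4 kcal/mol.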